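Student: For `[N-:9]=[N+:1]=[O:2].COC(OC)[CH:3]=[C:7](C)C>>COC(OC)[C@H:3]1[N:9]=[N:1][O:2][C:7]1(C)C`, how much does the barrier depend on the level of theory?

Tutor: Start with the bonds. Two bonds have to form, O2-C7 and N9-C3. C7 is the alkene carbon with two methyl groups, and C3 is the alkene carbon that carries the group with two methoxy arms. C7-C3 drops to a single bond, and O2-N1 drops to a single bond as well. The drawn product holds a ring of five atoms: C3, N9, N1, O2 and C7. The step drawn here, read from left to right, is a 1,3-dipolar cycloaddition of nitrous oxide to an alkene. At the saddle point the reacting atoms form a ring of five atoms.

A barrier belongs to a level, so we need to say where the structures come from. The saddle point and the minima on both sides were optimised at B3LYP-D3(BJ)/def2-SVP in the gas phase. The energies at B3LYP/def2-SVP and at B3LYP-D3(BJ)/def2-TZVP are single points on those structures. That leaves three open questions. What does the dispersion term do to the barrier? What does the step to B3LYP-D3(BJ)/def2-TZVP do to it? And how high is the barrier at each of the three levels?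

Take the shifts before the barriers. Unless the sentence names something else, read every energy as electronic energy at B3LYP-D3(BJ)/def2-SVP in the gas phase and every barrier as measured from the complex of the two partners. Begin with the dispersion term: at B3LYP-D3(BJ)/def2-SVP, in electronic energy, the D3(BJ) dispersion term lowers the barrier, counted from the complex of the two partners, by 2.0 kcal/mol. Then comes the second change: in electronic energy in the gas phase, the change from B3LYP-D3(BJ)/def2-SVP to B3LYP-D3(BJ)/def2-TZVP//B3LYP-D3(BJ)/def2-SVP raises the barrier, counted from the complex of the two partners, by 2.0 kcal/mol.

Now the barriers themselves, in the same order. One set of structures, the saddle point and the minima on both sides as optimised at B3LYP-D3(BJ)/def2-SVP, gives a barrier in electronic energy above the complex of the two partners in the gas phase of 27.4 kcal/mol at B3LYP-D3(BJ)/def2-SVP, 29.4 kcal/mol at B3LYP/def2-SVP and 29.4 kcal/mol at B3LYP-D3(BJ)/def2-TZVP.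

What about the two ends of the path? The calculation has a -1.2 kcal/mol reaction energy at B3LYP-D3(BJ)/def2-SVP in the gas phase, in electronic energy, between the minima at the two ends of the path. Beside it stand a 0.1 kcal/mol reaction energy at B3LYP/def2-SVP//B3LYP-D3(BJ)/def2-SVP in the gas phase, in electronic energy, between the minima at the two ends of the path and a 1.4 kcal/mol reaction energy at B3LYP-D3(BJ)/def2-TZVP//B3LYP-D3(BJ)/def2-SVP in the gas phase, in electronic energy, between the minima at the two ends of the path. Outside that comparison, ωB97M-V/def2-TZVP, which benchmarks usually find more accurate, gives this step a barrier of 31.4 kcal/mol and a reaction energy of -7.6 kcal/mol on the same geometries. In electronic energy the path therefore ends below its start, not above.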